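`C/[C:5]([C:1](N)=[O:8])=[CH:3]\N`

Which bonds have to be made and broken among C3, O8, C1 and C5 in `C/[C:5]([C:1](N)=[O:8])=[CH:3]\N>>C[C:5]1=[C:1](N)[O:8][C@H:3]1N`?

The steps classed with this one are steps that start from one molecule, taken from a public data set and computed anew; they share one pattern of bonds with it: a carbon-oxygen bond forms, a carbon-carbon single bond becomes a double bond, a carbon-carbon double bond becomes a single bond and a carbon-oxygen double bond becomes a single bond. For the class it counts which bonds change and which of them share an atom, nothing else in the molecule; no member has more than 9 non-hydrogen atoms.

What is the reactant? It is the open-chain primary amide `C/[C:5](=[CH:3]\N)[C:1](N)=[O:8]`. The carbonyl carbon C1 bears the amide nitrogen and the oxygen O8, and it is bonded to C5. C5 carries a methyl group and is joined by a double bond to C3. C3 carries an amino group and one hydrogen. The four labelled atoms make up a chain that runs from O8 through C1 and C5 to C3.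

Which bonds change? The one bond that forms is C3-O8, between the two ends of that chain. No bond breaks. C5-C3 drops to a single bond. C1-C5 rises to a double bond. C1-O8 drops to a single bond.

What is new in the product `C[C:5]1=[C:1](N)[O:8][C@H:3]1N`? It has a four-membered ring with one oxygen in it and a carbon-carbon double bond inside the ring. The amide nitrogen is now an amino group on the doubly bonded C1, and C3 is a ring carbon drawn as a stereocentre, bearing its amino group and hydrogen.

Barriers from the minimum at the reactant end of the path, in electronic energy, in the gas phase, on geometries optimised at B3LYP-D3(BJ)/def2-SVP. At M06-2X/def2-TZVP this step's barrier is 44.7 kcal/mol, at ωB97M-V/def2-TZVP 42.3 kcal/mol: a move by -2.4 kcal/mol. Its class, 123 steps computed alike, has a median of -2.5 kcal/mol for that change, with eight of ten from -3.0 kcal/mol to -2.0 kcal/mol: this step lies inside that span. What carries over to a next step computed alike is the barrier at M06-2X/def2-TZVP plus the class's median, with an allowance of 0.5 kcal/mol, as an estimate of the barrier at ωB97M-V/def2-TZVP: of the steps counted, eight of ten or more bear that out. Two distances for this step: 2.4 kcal/mol between its barriers at M06-2X/def2-TZVP and at ωB97M-V/def2-TZVP as they stand, 0.1 kcal/mol once the median is added (42.2 kcal/mol): the latter is within the allowance. The 123 steps counted include this step.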